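Student: What happens along the path when this azide reacts with this alkene?

Tutor: Let us start at the reactant end, where every bond still stands as drawn on the left of this scheme: `CS(=O)(=O)[N:7]=[N+:2]=[N-:1].C[C:3](CC#N)=[CH2:6]>>CS(=O)(=O)[N:7]1[N:2]=[N:1][C@:3](C)(CC#N)[CH2:6]1`. As drawn, from left to right, this step is a 1,3-dipolar cycloaddition of an azide to an alkene.

Take the left side slowly. The azide is a chain of three nitrogens, N7, N2 and N1. N7 carries the methanesulfonyl group, N2 bears a formal positive charge, and the terminal N1 bears a formal negative charge. The alkene has its double bond between C3 and C6. C6 is a methylene end, and C3 carries a methyl group and a cyanomethyl group.

Now the right side. N7, N2, N1, C3 and C6 stand in a ring of five atoms. The formal charges on N2 and N1 are gone, and the methanesulfonyl group still sits on N7. Compare the two sides and you can name the changes. Two bonds form, N7-C6 and N1-C3, so each end of the azide chain finds one carbon of the alkene. N2 gets no new bond. C6-C3 drops to a single bond, and N7-N2 drops to a single bond. C3 is then bonded to N1, C6, the methyl group and the cyanomethyl group. The cyano group at the end of that side chain stays as drawn on both sides.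

For the energies to come, here the level is B3LYP-D3(BJ)/def2-SVP in the gas phase, energies are told in electronic energy and a barrier is measured from the complex of the two partners, save where something else is named. For the bonds, the bond orders are of Wiberg's kind, in the IAO basis and the charges are IAO charges. The path has a single stage. The drawing alone leaves the rest open, and we follow the path with questions in hand.

Where does the transition state lie on the path? The transition state comes at 42% of the stretch of the path in which the bonds change. How high does it stand? The calculation finds a barrier that comes to 23.2 kcal/mol in electronic energy above the complex of the two partners at B3LYP-D3(BJ)/def2-SVP in the gas phase. Beside it stands a barrier that comes to 26.9 kcal/mol in electronic energy above the complex of the two partners at ωB97M-V/def2-TZVP//B3LYP-D3(BJ)/def2-SVP in the gas phase. How far has the making of the bonds come at the transition state? The two forming bonds have made 33% of their change in bond order at the transition state, on average: by that measure (under 40% early, over 60% late) it is early; where it lies on the way, in per cent of the stretch, is another measure.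

Look at N7-C6 and N1-C3 at the next point of the path. 48% of the way along the stretch of the path in which the bonds change, the electronic energy at B3LYP-D3(BJ)/def2-SVP in the gas phase lies 22.8 kcal/mol above the complex of the two partners; N7-C6 measures 2.08 Å (bond order 0.40), N1-C3 measures 2.12 Å (0.40). Stay with the atoms N7, C6, N1 and C3 for one more point. 98% of the way along that stretch, the energy lies at -7.8 kcal/mol; N7-C6 measures 1.58 Å (bond order 0.90), N1-C3 measures 1.60 Å (0.90). At 98% of that stretch the path is not yet at its end: the energy there lies 9.9 kcal/mol above the minimum at the product end of the path. For the whole step the calculation gives a reaction energy that comes to -17.7 kcal/mol in electronic energy between the minima at the two ends of the path at B3LYP-D3(BJ)/def2-SVP in the gas phase.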